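`CC[C:9](=[O:5])/[C:7](Cl)=[C:3](/C)[O:1][Si:2](C)(C)C>>CC/[C:9]([O:5][Si:2](C)(C)C)=[C:7](\Cl)[C:3](C)=[O:1]`

`CC[C:9](=[O:5])/[C:7](F)=[C:3](/C)[O:1][Si:2](C)(C)C>>CC/[C:9]([O:5][Si:2](C)(C)C)=[C:7](\F)[C:3](C)=[O:1]`

Each of the two reactions drawn here, read from left to right, is a 1,5-shift of a silyl group between the two oxygens of a silyl enol ether of a 1,3-dicarbonyl compound.

The chloro member and the fluoro member share one carbon skeleton and one reacting framework. In each reactant, C9 is a ketone carbon that carries an ethyl group and the carbonyl oxygen O5; it is bonded to C7, and C7 is joined by a double bond to C3. C3 carries a methyl group and the oxygen O1, and O1 bears a trimethylsilyl group through Si2. The chain O1, C3, C7, C9, O5 links the two oxygens. In both reactions O5-Si2 forms and O1-Si2 breaks, and the silicon passes from one end of the chain to the other. Within the chain, C9-C7 rises to a double bond and C3-O1 rises to a double bond; O5-C9 drops to a single bond and C7-C3 drops to a single bond. The one group that differs stands on C7: chlorine in the chloro member, fluorine in the fluoro member. C7 is the middle atom of the chain, two bonds from each oxygen; it holds neither of the bonds to silicon, and it is an end of both C9-C7 and C7-C3. Each product is again a silyl enol ether, with the trimethylsilyl group on O5, the ethyl group on C9, a methyl ketone at C3, and the halogen on C7.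

Gaps of 1.0 kcal/mol or less are left uncalled; both members' barriers are counted from the reactant at its lowest located minimum; both media use one set of geometries, optimised in the gas phase; every barrier below is an electronic energy at B3LYP-D3(BJ)/def2-SVP. In the gas phase the calculation gives 9.8 kcal/mol for the chloro member and 12.5 kcal/mol for the fluoro member: the two lie 2.7 kcal/mol apart, and the chloro member has the lower barrier. In a conductor-like polarizable continuum model of acetonitrile the barrier is 10.1 kcal/mol for the chloro member and 12.9 kcal/mol for the fluoro member, a gap of 2.8 kcal/mol with the chloro member as the lower. With the change of medium the chloro member's barrier moves by +0.3 kcal/mol and the fluoro member's by +0.4 kcal/mol; with its sign, as the fluoro member's barrier less the chloro member's, the gap reads +2.7 kcal/mol and then +2.8 kcal/mol: a move of 0.1 kcal/mol. With 42 pairs of 51 reactions of this class counted, a single barrier moves by a median of 1.0 kcal/mol, the gap of a pair by a median of 0.2 kcal/mol, signs left aside; eight of ten gaps stay within 0.6 kcal/mol; among the 16 pairs with a called gap in the gas phase the order is the same in the conductor-like model of acetonitrile for 14, the other way round for none and too close to call for 2; the count takes in this pair too. When a further pair of the class is taken up, the gap in the gas phase carries over to the conductor-like model of acetonitrile as it is, within 0.6 kcal/mol in eight cases of ten; a barrier by itself moves by 1.0 kcal/mol in the median, at least twice as far as a gap (0.2 kcal/mol); these numbers are on the change of medium alone, not on how true the continuum model is. This pair's own move of the gap, 0.1 kcal/mol, lies within the 0.6 kcal/mol that covers eight cases of ten; the order of the two holds, with the chloro member the lower in the gas phase as in the conductor-like model of acetonitrile.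

How often such an estimate holds was counted on some computed cases of the class; for further cases it may hold less often.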